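We start at the reactant end of the path, with two separate molecules on the board, the azide `[N-]=[N+]=Nc1ccc(F)cc1` and the alkyne `C#CCO`. With labels on the reacting atoms, the whole step is drawn like this: `Fc1ccc([N:1]=[N+:8]=[N-:6])cc1.OC[C:2]#[CH:9]>>OC[c:2]1[n:6][n:8][n:1](-c2ccc(F)cc2)[cH:9]1`. As drawn, from left to right, this step is a 1,3-dipolar cycloaddition of an azide to an alkyne.

Let us take the azide atom by atom. N1 carries the fluorophenyl ring, N8 stands in the middle of the chain with the formal positive charge, and N6 is the terminal nitrogen with the formal negative charge. In the alkyne, the triple bond joins C9 and C2; C9 carries the one hydrogen, and C2 carries the hydroxymethyl group.

Now we read the right-hand side. N1 is bonded to C9 and N6 to C2, so the three nitrogens and the two alkyne carbons close up into a five-membered ring, with the fluorophenyl ring still on N1 and the hydroxymethyl group still on C2. Two bonds form, N1-C9 and N6-C2. C9-C2 is drawn triple on the left and stands as a ring bond on the right, and N1-N8 and N8-N6 stand in that ring too. The fluorine and the hydroxyl group read the same on both sides.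

What we want now is the path from this pair of molecules to that ring, walked from the reactant end. A word on terms first: here the level is B3LYP-D3(BJ)/def2-SVP in the gas phase, energies are told in electronic energy and a barrier is measured from the complex of the two partners, save where something else is named. Bond orders are Wiberg bond orders in the IAO basis and charges are IAO charges.

We look at the pairs N1 with C9 and N6 with C2: the point at 25% of the stretch of the path in which the bonds change has an electronic energy at B3LYP-D3(BJ)/def2-SVP in the gas phase of 19.0 kcal/mol above the complex of the two partners, with 2.26 Å for N1-C9 (bond order 0.21), 2.25 Å for N6-C2 (0.23). Where does the transition state lie on this stretch? 31% of the stretch of the path in which the bonds change lies before the transition state. How far have the forming bonds N1-C9 and N6-C2 come there? At the transition state the two forming bonds stand, on average, at 22% of their change in bond order; under 40% counts as early and over 60% as late, so it is early; the per cent of the stretch measures something else, the place on the way. How high does that saddle point stand? The calculation gives a barrier of 19.4 kcal/mol in electronic energy above the complex of the two partners at B3LYP-D3(BJ)/def2-SVP in the gas phase. Right beside it stands a barrier of 23.3 kcal/mol in electronic energy above the complex of the two partners at ωB97M-V/def2-TZVP//B3LYP-D3(BJ)/def2-SVP in the gas phase.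

Along the path the bonds change in one stage. We look again at N1-C9 and N6-C2, the two new bonds of the ring: the point at 99% of the stretch of the path in which the bonds change has an electronic energy at B3LYP-D3(BJ)/def2-SVP in the gas phase of 49.1 kcal/mol below the complex of the two partners, with 1.48 Å for N1-C9 (bond order 1.15), 1.39 Å for N6-C2 (1.26). From the point at 99% of that stretch the energy has 16.8 kcal/mol yet to fall to the minimum at the product end of the path. The step comes out with a reaction energy of -65.9 kcal/mol in electronic energy between the minima at the two ends of the path at B3LYP-D3(BJ)/def2-SVP in the gas phase.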